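Let us begin with the left-hand side of the board, `CC[C:9](=O)[O:6]/[CH:4]=[N:8]/CC#N`, and read off what sits around the reacting atoms. C9 is a carbonyl carbon, and it carries an ethyl group. Its other single bond goes to O6, and O6 ties it to C4. C4 bears one hydrogen and a double bond to N8. N8 carries the cyanomethyl group, with the cyano group at its far end. Reading along the chain, we meet C9, O6, C4 and N8, so two atoms stand between C9 and N8 in the reactant.

Now the right-hand side, `CC[C:9](=O)[N:8](CC#N)[CH:4]=[O:6]`. Here N8 holds three carbons: C9, C4 and the methylene carbon of the cyanomethyl group. C4 has become a formyl carbon. The step drawn here, read from left to right, is a Mumm rearrangement. Reading the two drawings against each other, N8-C9 forms and O6-C9 breaks. C4-O6 rises to a double bond, and C4-N8 drops to a single bond.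

The calculation locates the saddle point and the minima on both sides at B3LYP-D3(BJ)/def2-SVP. Every other level we take up today is a single point on those geometries. So we have some open questions on the board. How high is this saddle point above the reactant? How far does that number differ from one level to the next? And what energy separates the two ends of the step?

Unless the sentence names something else, read every energy as electronic energy at B3LYP-D3(BJ)/def2-SVP in the gas phase and every barrier as measured from the reactant at its lowest located minimum.

We take the levels one at a time, and we start with the change of basis set: with B3LYP-D3(BJ)/def2-SVP as the reference, B3LYP-D3(BJ)/def2-TZVP//B3LYP-D3(BJ)/def2-SVP moves the barrier, counted from the reactant at its lowest located minimum, by no more than 0.4 kcal/mol, in electronic energy in the gas phase: the two values count as about the same. Next on our list, with B3LYP-D3(BJ)/def2-SVP as the reference, M06-2X/def2-TZVP//B3LYP-D3(BJ)/def2-SVP gives a barrier, counted from the reactant at its lowest located minimum, that is 5.6 kcal/mol higher, in electronic energy in the gas phase. For the third one to try, with B3LYP-D3(BJ)/def2-SVP as the reference, PBE0-D3(BJ)/def2-TZVP//B3LYP-D3(BJ)/def2-SVP moves the barrier, counted from the reactant at its lowest located minimum, by no more than 0.4 kcal/mol, in electronic energy in the gas phase: the two values count as about the same.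

Those are the shifts; let us write the barriers themselves beside them, keeping the same order of levels. Level after level on the same structures (the saddle point and the minima on both sides, from B3LYP-D3(BJ)/def2-SVP), the barrier in electronic energy above the reactant at its lowest located minimum in the gas phase reads 19.9 kcal/mol at B3LYP-D3(BJ)/def2-SVP, 19.5 kcal/mol at B3LYP-D3(BJ)/def2-TZVP, 25.5 kcal/mol at M06-2X/def2-TZVP and 20.3 kcal/mol at PBE0-D3(BJ)/def2-TZVP.

Now we turn to the two ends of the step, the reactant and the product. At the level of the geometries, the calculation has a -20.1 kcal/mol reaction energy at B3LYP-D3(BJ)/def2-SVP in the gas phase, in electronic energy, between the reactant and the product, each at its lowest located minimum. The change of basis set brings us to a -17.1 kcal/mol reaction energy at B3LYP-D3(BJ)/def2-TZVP//B3LYP-D3(BJ)/def2-SVP in the gas phase, in electronic energy, between the reactant and the product, each at its lowest located minimum. Keeping to our order, the last two entries on the board are a -15.8 kcal/mol reaction energy at M06-2X/def2-TZVP//B3LYP-D3(BJ)/def2-SVP in the gas phase, in electronic energy, between the reactant and the product, each at its lowest located minimum and a -17.7 kcal/mol reaction energy at PBE0-D3(BJ)/def2-TZVP//B3LYP-D3(BJ)/def2-SVP in the gas phase, in electronic energy, between the reactant and the product, each at its lowest located minimum.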